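In `C[C:6](C=O)=[CH2:7]` the groups all sit at one end of the carbon-carbon double bond. C6 carries a methyl group and an aldehyde group, and it is joined by that double bond to C7, a methylene end with two hydrogens and no other substituent. The molecule is a small unsaturated aldehyde, and the aldehyde carbon is bonded straight to C6.

The partner, `[CH:1]#[N+:2][CH2-:3]`, is a chain of three heavy atoms with no substituents at all. C1 carries one hydrogen and is joined to N2 by a triple bond. N2 bears the formal positive charge and is singly bonded to C3, a methylene carbon that bears the formal negative charge. The two charges cancel, so the molecule is neutral overall.

The whole change is drawn as `[CH:1]#[N+:2][CH2-:3].C[C:6](C=O)=[CH2:7]>>C[C@:6]1(C=O)[CH2:3][N:2]=[CH:1][CH2:7]1`. The two ends of the chain meet the two ends of the double bond: C1-C7 forms as a new bond, and C3-C6 forms as a new bond in the same step, while C7-C6 drops to a single bond. In the transition state of this step, the aldehyde's carbonyl group is turned s-trans to the reacting C7-C6 double bond. Every atom of both molecules ends up in the product.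

That product, `C[C@@:6]1(C=O)[CH2:7][CH:1]=[N:2][CH2:3]1`, is a five-membered ring with one nitrogen in it. Going round from C6, the ring runs through C3, N2, C1 and C7 and back to C6. N2 and C1 now share a double bond, and neither N2 nor C3 carries a formal charge. C1 keeps its one hydrogen, and C3 and C7 are both methylene carbons of the ring. The methyl group and the aldehyde group both stay on C6, which now has four different groups on it and is drawn as one mirror form. The aldehyde group keeps its carbon-oxygen double bond.

For this reaction's class there is a card, counted over 30 reactions that we computed ourselves; as drawn, each is a 1,3-dipolar cycloaddition of a nitrile ylide to an alkene, and each has a path that joins its two ends; all of them are computed here along the path that bonds the substituted carbon of the alkene to the ylide carbon of the dipole, and pair a nitrile ylide with a 1,1-disubstituted alkene or a monosubstituted alkene. Energies are electronic energies at ωB97M-V/def2-TZVP//B3LYP-D3(BJ)/def2-SVP in the gas phase; a barrier counts from the separated molecules. Eight of ten barriers of the card lie between -1.1 kcal/mol and 11.5 kcal/mol; the median is 5.5 kcal/mol. How far such an estimate carries, the members show: left out in turn and given the median of the others, they are missed by 4.8 kcal/mol on the mean; for 17% of them the estimate lies within two kcal/mol. For this reaction the estimate, the median of the other members, is 6.0 kcal/mol. The barrier from the calculation itself is 2.7 kcal/mol. This barrier lies inside the span in which eight of ten of the card's barriers lie. At 3.3 kcal/mol too high, the estimate's miss is smaller than the card's mean error of 4.8 kcal/mol. At the saddle point, for C1-C7 eight of ten of the card's reactions have 2.30 Å to 2.39 Å, the card estimates 2.34 Å, and the calculation gives 2.30 Å; for C3-C6 eight of ten of the card's reactions have 2.47 Å to 2.79 Å, the card estimates 2.57 Å, and the calculation gives 2.69 Å. As judged by how far its bonds have changed, the saddle point is early.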